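Question: how high is the barrier of the step `CN(C)[C@@H]1[C@@H](C#N)[C@H:6]2[C:9](=O)[O:1][C@@H:7]1[CH:5]=[CH:8]2>>O=[C:9]=[O:1].CN(C)[C@@H]1[C@@H](C#N)[CH:6]=[CH:8][CH:5]=[CH:7]1`, and what does its transition state look like?

The forecaster could see the structures, the bonds that change, the level and the medium, and it could see no number of the calculation. The structures show this much. The reactant `CN(C)[C@@H]1[C@@H](C#N)[C@@H:6]2[CH:8]=[CH:5][C@H:7]1[O:1][C:9]2=O` is a six-membered carbon ring spanned by a lactone bridge. C9 bears a carbonyl oxygen and O1, and the bridge is tied to the ring at C6 through C9 and at C7 through O1. C5 and C8 carry the drawn double bond of the reactant, with C5 joined to C7 and C8 joined to C6. The remaining two ring carbons are saturated: the one joined to C7 bears the dimethylamino group, and the one joined to C6 bears the cyano group. C6-C9 and C7-O1 break. What departs is `O=[C:9]=[O:1]`, and the ring stays behind as the diene `CN(C)[C@H]1[CH:7]=[CH:5][CH:8]=[CH:6][C@@H]1C#N`. C6-C8 and C5-C7 rise to double bonds, O1-C9 rises to a double bond, and C8-C5 drops to a single bond. As drawn, from left to right, this step is a retro-Diels-Alder loss of carbon dioxide from the bicyclic adduct of a 2-pyrone and an alkene.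

The forecaster reasoned that the two substituents would stay out of conjugation with the developing double bonds. It expected only a small electronic effect from them. The forecaster judged that the substituted compound should behave much like the unsubstituted bicycle. It reasoned that the barrier should stay well below the cost of a bond homolysis. Entropy was thought to help already at the loosened transition state, and the forecaster concluded with one figure for the free energy barrier. Both breaking bonds were expected to stretch together, but unequally. The forecaster reasoned that the oxygen lone pair of the polar carbon-oxygen bond could start to join the carbonyl system early. It expected the carbon-carbon bond to be harder to stretch and to lag. Even so, the forecaster guessed that C6-C9 would be the longer of the two at the transition state, and it guessed a definite length for each bond. The forecaster pictured both bonds as partly broken and the diene as partly formed, and it expected a transition state in the middle of the path.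

Now the height of the step. Unless the sentence names something else, read every energy as free energy (low modes after Grimme, 1 atm) at ωB97M-V/def2-TZVP on geometries from B3LYP-D3(BJ)/def2-SVP in the gas phase and every barrier as measured from the minimum at the reactant end of the path. The calculation gives a barrier of 35.7 kcal/mol in free energy (low modes after Grimme, 1 atm) above the minimum at the reactant end of the path at ωB97M-V/def2-TZVP//B3LYP-D3(BJ)/def2-SVP in the gas phase. The blind forecast of 26.0 kcal/mol for the barrier in free energy (low modes after Grimme, 1 atm) above the minimum at the reactant end of the path at ωB97M-V/def2-TZVP//B3LYP-D3(BJ)/def2-SVP in the gas phase was 9.7 kcal/mol too low. Across the whole step there is a reaction energy that comes to -13.1 kcal/mol in free energy (low modes after Grimme, 1 atm) between the minima at the two ends of the path at ωB97M-V/def2-TZVP//B3LYP-D3(BJ)/def2-SVP in the gas phase.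

The geometry comes next, beginning on the carbon side of the bridge. The optimised structures have C6-C9 measuring 1.53 Å at the reactant end of the path and C6-C9 measuring 1.79 Å at the transition state. The forecast of 2.20 Å for C6-C9 was 0.41 Å too long. On the oxygen side stand C7-O1 measuring 1.45 Å at the reactant end of the path and C7-O1 measuring 2.18 Å at the transition state. The forecast of 2.05 Å for C7-O1 was 0.13 Å too short, which counts as a hit. The transition state carries a single imaginary frequency of 519i cm-1. Of the stretching of the two breaking bonds in the imaginary mode, C6-C9 makes up 66%.

For the electronic structure, the bond orders are of Wiberg's kind, in the IAO basis and the charges are IAO charges, at B3LYP-D3(BJ)/def2-SVP. The two bonds to the bridge appear as C6-C9 with a bond order of 0.59 at the transition state and C7-O1 with a bond order of 0.27. Within the ring the same structure has C6-C8 with a bond order of 1.27, C5-C7 with a bond order of 1.43 and C8-C5 with a bond order of 1.45. The departing unit shows O1-C9 with a bond order of 1.50. At its oxygen the charges are O1 with a charge of -0.34 e at the reactant end of the path and O1 with a charge of -0.44 e at the transition state. At its carbon they are C9 with a charge of 0.51 e at the reactant end of the path and C9 with a charge of 0.53 e at the transition state.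

What remains is the course of the path. The path runs in one stage. As for the sequence, along the path C7-O1 changes before C6-C9. C6-C9 stands at 37% of its change in bond order at the transition state, and C7-O1 stands at 70% of its change in bond order. The two breaking bonds have made 53% of their change in bond order on average. The blind forecast that the transition state would be central holds: the transition state is central.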